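The forecaster could see the two drawn structures, the list of bonds that change and the name of the method; it could see no energy, no length and no charge from the calculation. The reactant `[H]/N=[C:3]1/C[CH-:2][O+]=[C:5](O)[O:9]1` is a six-membered ring. In it C2 is drawn with a negative formal charge, and the ring oxygen next to C2 is drawn with a positive one and a double bond to C5. C5 also bears a hydroxyl group and the second ring oxygen, O9. O9 is joined to C3, the carbon that carries the exocyclic imine, and a methylene group links C3 back to C2. The product `[H]/N=[C:3]1/C[CH:2]1O[C:5](O)=[O:9]` carries no formal charges. Its ring has three members, namely C2, C3 and the methylene carbon. Outside that ring, C2 is bonded to an oxygen atom, and this oxygen is bonded to C5. To get from one drawing to the other, C2-C3 forms and C3-O9 breaks, while C5-O9 rises to a double bond and the bond between C5 and the oxygen next to C2 drops to a single bond.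

The forecaster pictured the step as an internal substitution at C3. It reasoned that the lone pair on C2 would attack C3 while O9 departs, and that the electrons released to O9 would flow into the bond to C5. It thought that the two formal charges would cancel in this one motion. The forecaster judged the carbanion to be a strong nucleophile and the imine carbon to be an electrophile able to take up the incoming electrons. The departure of O9 should be eased, in the forecaster's view, since it turns a charged oxonium unit into a carbonyl group. The forecaster assumed that C2 and C3 would need no reorganisation to meet, since only one atom separates them in the ring. From these points a small barrier was expected. The forecaster argued further that the collapse of a charge-separated species into a neutral molecule should release much energy despite the cost of the small ring. Such a step should, it reasoned, pass its transition state early, with the new bond still long and the breaking bond stretched only a little.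

The optimised saddle point, where the reacting atoms form a ring of five atoms, is taken up bond by bond. For the forming bond the calculation finds C2-C3 at 2.10 Å at the transition state, against C2-C3 at 1.48 Å at the product end of the path. The blind forecast of 2.15 Å for C2-C3 at the transition state was 0.05 Å too long, which counts as a hit. The breaking bond starts as C3-O9 at 1.43 Å at the reactant end of the path and appears at the saddle point as C3-O9 at 1.76 Å at the transition state. On this second distance, the forecast of 1.75 Å for C3-O9 was 0.01 Å too short, which counts as a hit.

The next question is how far the bonding has changed at that geometry. Throughout, charges are IAO charges and bond orders are Wiberg bond orders in the IAO basis, at B3LYP-D3(BJ)/def2-SVP. In these terms C2-C3 stands at 32% of its change in bond order at the transition state, and C3-O9 stands at 48% of its change in bond order. For the pair, the two forming and breaking bonds have made 40% of their change in bond order on average. As to where the saddle point lies on the path, the blind forecast that the transition state would be early holds: this is an early transition state.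

The height of the saddle point remains. By convention, what follows is electronic energy at M06-2X/def2-TZVP on geometries from B3LYP-D3(BJ)/def2-SVP in the gas phase wherever nothing else is named, with each barrier counted from the minimum at the reactant end of the path. The end points of the path are separated by a -43.0 kcal/mol reaction energy in electronic energy between the minima at the two ends of the path at M06-2X/def2-TZVP//B3LYP-D3(BJ)/def2-SVP in the gas phase. The computed climb amounts to a barrier of 9.0 kcal/mol in electronic energy above the minimum at the reactant end of the path at M06-2X/def2-TZVP//B3LYP-D3(BJ)/def2-SVP in the gas phase. The blind forecast of 8.0 kcal/mol for the barrier in electronic energy above the minimum at the reactant end of the path at M06-2X/def2-TZVP//B3LYP-D3(BJ)/def2-SVP in the gas phase was 1.0 kcal/mol too low, which counts as a hit.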